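How does this ring lose its sulfur dioxide, `C[C:7]1=[C:1](c2ccc(C#N)cc2)[CH2:6][O:4][S@:5](=O)[CH2:9]1>>C[C:7]([C:1](c1ccc(C#N)cc1)=[CH2:6])=[CH2:9].O=[S:5]=[O:4]`, and how high is the climb?

The first thought of a forecaster who saw only the structures was that the six-membered ring would open in one event and let sulfur dioxide go as a whole. As drawn, from left to right, this step is a retro-hetero-Diels-Alder loss of sulfur dioxide from a sultine to a diene.

Let us read the drawing slowly. The ring runs through C7, C1, C6, O4, S5 and C9, and it has a double bond between C7 and C1. C1 carries an aryl group with a cyano group in the para position, and C7 carries a methyl group. S5 bears a second oxygen, doubly bonded. To reach the products, C9-S5 and C6-O4 break. C7-C1 drops to a single bond, C1-C6 and C9-C7 rise to double bonds, and O4-S5 rises to a double bond as well. The carbons end up as a diene of four atoms in a row, and sulfur dioxide is the small molecule beside it.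

Now, what could a reader do with that drawing alone? The forecaster reasoned that the aryl group on C1 would conjugate with the forming C1-C6 double bond. It argued that the methyl group on C7 should help the other forming alkene. The forecaster judged the height of the barrier from that aryl activation. The forecaster reasoned that C6-O4 would stretch by less than C9-S5, because the carbon-oxygen bond should start shorter and stronger and because the aryl group should support heterolytic character at C6, though this second premise is probably mistaken, as an electron-poor aryl group on the middle carbon of the allyl unit does little to stabilise positive charge at C6. It expected sulfur dioxide to pull away as a whole, with C9-S5 the bond that should stretch further. The forecaster pictured a transition state roughly midway along the path, neither like the reactant nor like the product.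

That was the forecast. Now the calculation. Energies come first, and you need their footing: barriers are counted from the minimum at the reactant end of the path; unless something else is named they are given in free energy (low modes after Grimme, 1 atm), in the gas phase, at ωB97M-V/def2-TZVP//B3LYP-D3(BJ)/def2-SVP. The path computed for this step runs through the exo saddle point, though the endo one is lower in energy. Between the two ends of the path, the calculation arrives at a reaction energy in free energy (low modes after Grimme, 1 atm) between the minima at the two ends of the path at ωB97M-V/def2-TZVP//B3LYP-D3(BJ)/def2-SVP in the gas phase that comes to -1.0 kcal/mol. For the height you asked about, the calculation finds a 22.5 kcal/mol barrier in free energy (low modes after Grimme, 1 atm) above the minimum at the reactant end of the path at ωB97M-V/def2-TZVP//B3LYP-D3(BJ)/def2-SVP in the gas phase. The blind forecast of 24.0 kcal/mol for the barrier in free energy (low modes after Grimme, 1 atm) above the minimum at the reactant end of the path at ωB97M-V/def2-TZVP//B3LYP-D3(BJ)/def2-SVP in the gas phase came out 1.5 kcal/mol too high, which counts as a hit.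

Now the two breaking bonds, one at a time. On the sulfur side, the calculation has C9-S5 measuring 1.90 Å at the reactant end of the path and C9-S5 measuring 2.33 Å at the transition state. The forecast of 2.45 Å for C9-S5 came out 0.12 Å too long, which counts as a hit. On the oxygen side, the optimised structures have C6-O4 measuring 1.44 Å at the reactant end of the path and C6-O4 measuring 1.95 Å at the transition state. The forecast of 2.05 Å for C6-O4 came out 0.10 Å too long, which counts as a hit. But the guess that C9-S5 would stretch further does not hold: C6-O4 lengthens more on the way to the transition state.

For the rest of the answer, by bond order is meant the Wiberg bond order in the IAO basis, by charge the IAO charge, at B3LYP-D3(BJ)/def2-SVP. The bond order of C9-S5 at the transition state, 0.40, and that of C6-O4, 0.41, are about the same. Around them, the carbon chain of the diene shows C9-C7 with a bond order of 1.40 at the transition state, C1-C6 with a bond order of 1.38 and C7-C1 with a bond order of 1.35. On the way to sulfur dioxide, the calculation has O4-S5 with a bond order of 1.11.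

How far along are the two breaking bonds, then? C9-S5 has covered 53% of the way to its product bond order, and C6-O4 has covered 56% of the way to its product bond order. On average the two breaking bonds stand at 55% of their change in bond order. Alongside that stands a synchronicity of 0.98 at the transition state. The blind forecast that the transition state would be central holds: the saddle point is central.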